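Student: When this ethyl-bearing diene meets this imide ring, what are the endo and exo barriers, and what do the two transition states look like?

Tutor: Let us begin with what the drawings show. The diene is `CC[C:9]([CH:4]=[CH2:8])=[CH2:2]`. C9 carries the ethyl group and is an inner carbon of the diene, joined to C2 by a double bond and to C4 by a single bond, and C4 is double-bonded in turn to C8. C2 and C8 are the two methylene ends, and they carry hydrogens alone. The partner is `O=C1NC(=O)[CH:3]=[CH:1]1`, a five-membered imide ring. Its double bond joins C1 and C3. Each of these two carbons bears one hydrogen and stands next to a carbonyl group, and the two carbonyl groups are linked through the ring nitrogen.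

Now the bonds. C8-C1 forms and C2-C3 forms, which makes two new bonds. C1-C3 drops to a single bond, as do C8-C4 and C9-C2, while C4-C9 rises to a double bond. A new six-membered ring results, fused to the imide ring through C1 and C3. The whole change reads `CC[C:9]([CH:4]=[CH2:8])=[CH2:2].O=C1NC(=O)[CH:3]=[CH:1]1>>CC[C:9]1=[CH:4][CH2:8][C@@H:1]2C(=O)NC(=O)[C@@H:3]2[CH2:2]1`.

So where is the fork? Both paths make these same bonds, and at each transition state the reacting atoms form a ring of six atoms. The paths go by different names: the endo path leads to `CC[C:9]1=[CH:4][CH2:8][C@@H:1]2C(=O)NC(=O)[C@@H:3]2[CH2:2]1`, and the exo path leads to `CC[C:9]1=[CH:4][CH2:8][C@H:1]2C(=O)NC(=O)[C@H:3]2[CH2:2]1`. The two drawn products are mirror images, but the hand drawn is arbitrary, since each path gives both enantiomers.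

What could one say from the structures alone? The forecaster reasoned that the ethyl group on C9 would have almost no say in the choice between endo and exo. The forecaster pictured the two carbonyl groups of the endo arrangement stacked with the developing double bond between C9 and C4. A filled diene orbital should then overlap favourably with a low-lying empty orbital spread over the carbonyl carbons. The forecaster judged that nothing would oppose this contact, since the diene would bring no substituent at its ends up against the imide ring. The exo arrangement would lose the contact and would gain essentially nothing in exchange. The forecaster expected that the endo barrier would lie below the exo barrier, and it guessed a size for that gap.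

Energies are given in electronic energy at ωB97M-V/def2-TZVP//B3LYP-D3(BJ)/def2-SVP in the gas phase, unless something else is named, and a barrier is counted from the separated molecules. The blind forecast that the endo path would have the lower barrier holds: the barrier in electronic energy above the separated molecules at ωB97M-V/def2-TZVP//B3LYP-D3(BJ)/def2-SVP in the gas phase on the endo path, 11.1 kcal/mol, is lower than that on the exo path, 14.7 kcal/mol. As for the size of the margin, the blind forecast of 2.0 kcal/mol for the gap by which the endo path would lie below the other, both barriers taken in electronic energy above the separated molecules at ωB97M-V/def2-TZVP//B3LYP-D3(BJ)/def2-SVP in the gas phase, came out 1.6 kcal/mol too small, which counts as a hit.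

In the calculation, the endo path is favoured over the exo path, of the paths computed. Side by side, the barrier in electronic energy above the separated molecules at ωB97M-V/def2-TZVP//B3LYP-D3(BJ)/def2-SVP in the gas phase of the endo path lies 3.6 kcal/mol below that of the exo path.

Let us now walk each path to its transition state and ask how the two new bonds stand there. The transition state is early in both paths. Bond orders are Wiberg bond orders in the IAO basis, at B3LYP-D3(BJ)/def2-SVP. Start with the endo path: C8-C1 at the endo transition state, 2.30 Å, is longer than C2-C3, 2.26 Å, and C2-C3 and C8-C1 are about equally far along at the endo transition state. On the exo path, C2-C3 at the exo transition state, 2.27 Å, is shorter than C8-C1, 2.31 Å, and C2-C3 and C8-C1 are about equally far along at the exo transition state. Now set the two structures beside each other: the two paths are about the same in the C8-C1 distance, the C2-C3 distance, the share of its change in bond order that C8-C1 has made and the share of its change in bond order that C2-C3 has made, all at the transition state.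

Two further comparisons remain. The products at the ends of the paths come next: the reaction energy in electronic energy between the separate, relaxed molecules of the two sides at ωB97M-V/def2-TZVP//B3LYP-D3(BJ)/def2-SVP in the gas phase on the exo path, -49.8 kcal/mol, is higher than that on the endo path, -51.8 kcal/mol. Since enantiomers are equal in energy, this gap can only come from the conformers computed. A second pair of barriers stands beside the pair we began with: the barrier in electronic energy above the separated molecules at B3LYP-D3(BJ)/def2-SVP in the gas phase on the exo path, 7.9 kcal/mol, is higher than that on the endo path, 4.1 kcal/mol.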